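`C/[CH:4]=[CH:7]\N.N[NH:5][CH:8]=O`

Bonds to make and break here, by label: C7-C8, C4-N5 and N5-C8, all within `C/[CH:4]=[CH:7]\N.N[NH:5][CH:8]=O>>C[C@@H:4]([C@@H:7](N)[CH:8]=O)[NH:5]N`. A class here gathers steps in which the same bonds change; in this step a carbon-carbon bond forms, a carbon-nitrogen bond forms, a carbon-nitrogen bond breaks and a carbon-carbon double bond becomes a single bond; its fellow members are steps that start from two molecules, from a public data set, recomputed here. Membership goes by the changing bonds and by which of them share an atom, not by what else the molecules bear; the largest member has 10 non-hydrogen atoms.

One molecule, `C/[CH:4]=[CH:7]\N`, is an open-chain alkene of three carbons. C4 and C7 share the double bond, C4 bears a methyl group and one hydrogen, C7 bears an amino group and one hydrogen, and as drawn the methyl and amino groups stand on the same side of the double bond. The other molecule, `N[NH:5][CH:8]=O`, is formylhydrazine: N5 bears one hydrogen, a terminal amino group and the formyl carbon C8, and C8 bears one hydrogen and a doubly bonded oxygen. N5-C8 is the amide bond of this molecule, and it breaks. The formyl carbon C8 ends up on C7, where C7-C8 forms. N5 ends up on C4, where C4-N5 forms. C7-C4 drops to a single bond. At the saddle point the reacting atoms C4, C7, C8 and N5 form a ring of four atoms. In the product, `C[C@@H:4]([C@@H:7](N)[CH:8]=O)[NH:5]N`, C4 now bears a hydrazino group through N5 beside its methyl group and hydrogen, and C7 bears the formyl group beside its amino group and hydrogen.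

B3LYP-D3(BJ)/def2-SVP for energies, geometries and harmonic frequencies alike, ideal gases at 298.15 K and 1 atm each; in this class two molecules meet at the saddle point, and barriers count from the separated molecules. To reach a free energy of activation the electronic barrier is corrected for zero-point energy, for thermal enthalpy and, through minus the temperature times its change, for entropy. +14.7 kcal/mol: that is the correction of this step, whose barrier is 53.4 kcal/mol in electronic energy and 68.1 kcal/mol in free energy. The entropy term alone comes to +14.4 kcal/mol: at the saddle point two molecules move as one unit, and free motion has turned into vibration. Four in five of 210 counted steps of the class show a correction from +12.6 kcal/mol to +15.5 kcal/mol, median +14.1 kcal/mol; this step's correction lies inside that range. With 14.1 kcal/mol added, the electronic barrier met the barrier in free energy within 1.5 kcal/mol in at least four of five counted steps; the same serves for a further step of the class. Here: 53.4 kcal/mol plus 14.1 kcal/mol makes 67.5 kcal/mol, against 68.1 kcal/mol computed: 0.6 kcal/mol apart, inside the margin.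

How often such an estimate holds was counted on some computed cases of the class; for further cases it may hold less often.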